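Start with what sits around the reacting atoms. The aldehyde `C[CH:3]=O` has a methyl group, a carbonyl oxygen and the hydrogen H3 on C3. Its partner `[H]/[N:1]=[CH:6]/[N:8]=[C:4]=O` is a short chain. N1 carries a hydrogen and is drawn with a double bond to C6, C6 is joined to N8, and N8 is drawn with a double bond to C4, which in turn bears an oxygen. In the product `C[C:3](=O)[C:4](=O)/[N:8]=[CH:6]\[NH2:1]` the acetyl carbon C3 is attached to C4, and N1 has become an amino nitrogen with two hydrogens. Read bond by bond: C4-C3 forms, N1-H3 forms, and C3-H3 breaks. In the drawing N1-C6 drops to a single bond, C6-N8 rises to a double bond, and C4-N8 drops to a single bond. At the transition state the reacting atoms H3, C3, C4, N8, C6 and N1 form a ring of six atoms.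

From the structures alone, the forecaster reasoned that H3 would move toward N1 like a proton, so that negative character would build on C3. It reasoned that bonding to C4 would then quench that character. The forecaster therefore expected C3-H3 to change before C4-C3, with hydrogen motion and then carbon-carbon closure as two stages of the path. The forecaster pictured the hydrogen in mid-transfer at the saddle, and it expected a central transition state. The forecaster thought that cutting the aldehyde hydrogen loose with no catalyst would be costly, and it guessed a barrier on that reasoning.

Now the path itself, from the reactant end. Two conventions come before any number: energies are given in electronic energy at B3LYP-D3(BJ)/def2-SVP in the gas phase, unless something else is named, and a barrier is counted from the complex of the two partners; and by bond order is meant the Wiberg bond order in the IAO basis. The place to look on the way up is the gap between H3 and N1, alongside the gap between the two carbons: at 25% of the stretch of the path in which the bonds change the electronic energy at B3LYP-D3(BJ)/def2-SVP in the gas phase is 24.2 kcal/mol above the complex of the two partners, with C4-C3 at 2.42 Å (bond order 0.05), N1-H3 at 1.68 Å (0.10), C3-H3 at 1.11 Å (0.79).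

What is the top of the climb? The saddle point stands as a 40.6 kcal/mol barrier in electronic energy above the complex of the two partners at B3LYP-D3(BJ)/def2-SVP in the gas phase. A single-point energy on the same geometry makes it a 45.6 kcal/mol barrier in electronic energy above the complex of the two partners at ωB97M-V/def2-TZVP//B3LYP-D3(BJ)/def2-SVP in the gas phase. On the height, the blind forecast of 33.0 kcal/mol for the barrier in electronic energy above the complex of the two partners at B3LYP-D3(BJ)/def2-SVP in the gas phase was 7.6 kcal/mol too low.

Where along the stretch does that top lie? The calculation finds that the transition state comes at 48% of the stretch of the path in which the bonds change. The blind forecast that the transition state would be central holds: judged by how far the bond changes have come, the transition state is central.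

Next, the three bonds that form or break, as they stand at the saddle. There, at the transition state, C3-H3 and N1-H3 are about equally far along, and at the transition state, C3-H3 is further along than C4-C3. As for the sequence of the two bonds along the path, the blind forecast that C3-H3 would change before C4-C3 along the path has the numbers leaning its way: they put C3-H3 ahead, though not by enough on every measure for a firm call. Concerning the number of stages: the forecast that the path would run in two stages does not hold: the path runs in one stage.

What remains is the product end, where the thing to look at is the distance between C3 and C4 once the former H3 rests on N1: at 98% of the stretch of the path in which the bonds change the electronic energy at B3LYP-D3(BJ)/def2-SVP in the gas phase is 7.4 kcal/mol above the complex of the two partners, with C4-C3 at 1.85 Å (bond order 0.71), N1-H3 at 1.02 Å (0.88), C3-H3 at 2.21 Å (0.01).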